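Trust the drawing and nothing else yet. At the reactant end of the path, every bond stands as drawn on the left of this scheme: `c1ccc([C:9]#[N+:8][S-:7])cc1.C/[CH:6]=[CH:4]\c1ccco1>>C[C@H:6]1[S:7][N:8]=[C:9](c2ccccc2)[C@H:4]1c1ccco1`. In `[S-:7][N+:8]#[C:9]c1ccccc1` a phenyl group sits on C9, C9 is joined to N8 by a triple bond, and N8 is joined to S7; the formal charges are plus on N8 and minus on S7. In `C/[CH:6]=[CH:4]\c1ccco1` the double bond is C4-C6, with a furan ring on C4 and a methyl group on C6. S7 and C9 are the atoms to watch in one molecule, C4 and C6 in the other. The product `C[C@H:6]1[S:7][N:8]=[C:9](c2ccccc2)[C@H:4]1c1ccco1` holds a five-membered ring. Going round that ring, one meets C6, S7, N8, C9 and C4. Two bonds form: C9-C4 and S7-C6. C4-C6 drops to a single bond. C9-N8 is drawn triple on the left and double on the right. The phenyl group stays on C9, the furan ring on C4 and the methyl group on C6.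

The step drawn here, read from left to right, is a 1,3-dipolar cycloaddition of a nitrile sulfide to an alkene.

A class name settles nothing about this particular path, and a drawing carries neither distance nor energy. Those have to come from the calculation, and its terms need stating. Here the level is B3LYP-D3(BJ)/def2-SVP in the gas phase, energies are told in electronic energy and a barrier is measured from the complex of the two partners, save where something else is named. By bond order is meant the Wiberg bond order in the IAO basis, by charge the IAO charge.

Now to the atoms themselves. How far apart do C9 and C4 stand, and S7 and C6, at the opening of the stretch in which the bonds change? 1% into the stretch of the path in which the bonds change, the electronic energy at B3LYP-D3(BJ)/def2-SVP in the gas phase stands at 8.4 kcal/mol above the complex of the two partners; C9-C4 is 2.76 Å long (bond order 0.03), S7-C6 is 2.90 Å long (0.07).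

Where does the transition state lie? 42% of the stretch of the path in which the bonds change lies before the transition state. And does that make it early or late when counted in bond order? At the transition state the two forming bonds stand, on average, at 33% of their change in bond order; under 40% counts as early and over 60% as late, so it is early; the per cent of the stretch measures something else, the place on the way. Along the path the bonds change in one stage.

How high does the path reach at the transition state? That saddle point carries a 16.6 kcal/mol barrier at B3LYP-D3(BJ)/def2-SVP in the gas phase, in electronic energy, above the complex of the two partners. Beside it the calculation places a 17.5 kcal/mol barrier at ωB97M-V/def2-TZVP//B3LYP-D3(BJ)/def2-SVP in the gas phase, in electronic energy, above the complex of the two partners.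

C9 and C4 deserve another look, and so do S7 and C6. What do C9-C4 and S7-C6 show once the path has passed the transition state? 52% into the stretch of the path in which the bonds change, the electronic energy at B3LYP-D3(BJ)/def2-SVP in the gas phase stands at 15.5 kcal/mol above the complex of the two partners; C9-C4 is 2.15 Å long (bond order 0.41), S7-C6 is 2.48 Å long (0.47).

The path goes on beyond the point at 52% of that stretch: the energy there is still 44.3 kcal/mol above the minimum at the product end of the path. The calculation gives a -28.8 kcal/mol reaction energy at B3LYP-D3(BJ)/def2-SVP in the gas phase, in electronic energy, between the minima at the two ends of the path. B3LYP-D3(BJ)/def2-SVP puts this step's reaction energy too high: on the same geometries ωB97M-V/def2-TZVP gives -40.7 kcal/mol.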